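`C[S@:6](=[O:7])[S:4][CH2:2]c1cc(F)cc(F)c1`

Which groups sit on the reacting atoms? S6 is a sulfur atom drawn as a stereocentre, with a methyl group, the doubly bonded oxygen O7 and the second sulfur, S4, attached. C2 is a methylene carbon lying between S4 and a benzene ring, and that ring has two fluorine atoms, each meta to the ring carbon that bears C2. One of the two hydrogens on C2 is named H2.

How is the step drawn? `C[S@:6](=[O:7])[S:4][CH2:2]c1cc(F)cc(F)c1>>C[S:6][OH:7].Fc1cc(F)cc([CH:2]=[S:4])c1`

As drawn, from left to right, this step is a syn elimination of a thiosulfinate over five centres, giving a thiocarbonyl compound and a sulfenic acid.

Which atoms make up the five centres? Read along the chain of the reactant, they are O7, S6, S4, C2 and H2, and the two ends of that chain, O7 and H2, are the atoms that become bonded.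

What stands on each side? The left side is one molecule, the thiosulfinate. The right side is two molecules: the sulfenic acid, which holds S6, O7 and H2, and the thiocarbonyl compound, which holds C2, S4 and the fluorinated ring.

Which bonds are new, and which are gone? H2-O7 forms. H2-C2 breaks, and S4-S6 breaks as well.

What becomes of the remaining links between these atoms? C2-S4 rises to a double bond, and S6-O7 drops to a single bond. S6 carries no stereo mark on the right side.

The two reaction energies told here are taken between the separate, relaxed molecules of the two sides, as the product side's energy less the reactant side's; in this class one molecule becomes two; a single level serves throughout, B3LYP-D3(BJ)/def2-SVP in the gas phase, for geometries and harmonic frequencies too.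

For this step the calculation gives a reaction energy of 14.1 kcal/mol in electronic energy and of 12.0 kcal/mol with zero-point energy: its correction is -2.1 kcal/mol.

Zero-point energy is what vibrations hold even at absolute zero; where one molecule splits, some of its vibrations turn into translation and rotation of the two parts, which takes from the product side's zero-point energy.

For the 8,144 computed steps of whatever class in which one molecule becomes two, the largest with 24 non-hydrogen atoms, the correction has a median of -3.8 kcal/mol, and four in five lie between -5.0 kcal/mol and -2.4 kcal/mol; without a class to go by, the estimate is the electronic reaction energy less 3.8 kcal/mol, give or take 1.4 kcal/mol.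

Narrowed to this class (83 counted steps) the median correction is -2.5 kcal/mol and four in five fall between -2.8 kcal/mol and -2.0 kcal/mol; the step told here stands inside that range.

On a further step of the class the estimate of the reaction energy with zero-point energy is its electronic reaction energy less 2.5 kcal/mol, give or take 0.5 kcal/mol, as far as that range reaches from the median; the two margins come from how far the corrections scatter; the error of the level itself is in neither.

Worked on this step, the rule by the count of molecules gives 10.3 kcal/mol; computed: 12.0 kcal/mol; 1.7 kcal/mol apart, outside the count's margin of 1.4 kcal/mol.

The class's rule yields 14.1 kcal/mol less 2.5 kcal/mol, that is 11.6 kcal/mol, and leaves 0.4 kcal/mol to the computed 12.0 kcal/mol: inside the class's margin of 0.5 kcal/mol; the nearer estimate is the class's.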